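Take the reaction as drawn: `C/[N+:5]([CH2-:8])=[CH:9]/[C:7](C)=[O:6].Br[C:1]#[CH:3]>>C[N:5]1[CH2:8][CH:3]=[C:1](Br)[C@H:9]1[C:7](C)=[O:6]`. What sits on the reacting atoms? C9 carries an acetyl group, whose C7 bears O6. C8 is a bare methylene end, and N5 between them carries a methyl group. In the partner, `[CH:3]#[C:1]Br`, bromine sits on C1 and hydrogen on C3. Two new bonds form, C9-C1 and C8-C3, and the product ring holds five atoms: N5, C8, C3, C1 and C9. Now make the one change. In the second member, `[CH2-:8]/[N+:5](C)=[CH:9]\C`, a methyl group stands on C9 where the acetyl group stood. You have changed the group directly on an atom that gains a bond.

What would you expect from the structures alone? The forecaster reasoned that the alkyne would take electron density from the ylide. An acetyl group on C9 should draw charge into its carbonyl and leave the ylide a poorer donor. That should raise the barrier. A methyl group should make the ylide a better nucleophile. The forecaster judged that the acetyl group would recover part of this at the transition state. The forecaster expected the methyl member to have the lower barrier, and it guessed a size for the gap.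

What follows is electronic energy at ωB97M-V/def2-TZVP on geometries from B3LYP-D3(BJ)/def2-SVP in the gas phase, with each barrier counted from the separated molecules, wherever nothing else is named. The blind forecast that the methyl member would have the lower barrier holds: the barrier in electronic energy above the separated molecules at ωB97M-V/def2-TZVP//B3LYP-D3(BJ)/def2-SVP in the gas phase for the methyl member, -0.4 kcal/mol, is lower than that for the acetyl member, 5.2 kcal/mol. On the size of the difference, the blind forecast of 2.5 kcal/mol for the gap by which the methyl member would lie below the other, both barriers taken in electronic energy above the separated molecules at ωB97M-V/def2-TZVP//B3LYP-D3(BJ)/def2-SVP in the gas phase, came out 3.1 kcal/mol too small. For the change at C9 itself, the barrier in electronic energy above the separated molecules at ωB97M-V/def2-TZVP//B3LYP-D3(BJ)/def2-SVP in the gas phase of the methyl member lies 5.6 kcal/mol below that of the acetyl member. Set beside it, the barrier in electronic energy above the separated molecules at B3LYP-D3(BJ)/def2-SVP in the gas phase for the methyl member, -3.0 kcal/mol, is lower than that for the acetyl member, 1.5 kcal/mol.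

Now you look inside each transition state, bond by bond. The charges are IAO charges and the bond orders are of Wiberg's kind, in the IAO basis, at B3LYP-D3(BJ)/def2-SVP. The transition state is early in both members. What about C9-C1, the bond that forms at the changed atom? The two members are about the same in the share of its change in bond order that C9-C1 has made, the charge on C1 and the charge on C3, all at the transition state. And C8-C3, at the methylene end? The share of its change in bond order that C8-C3 has made at the transition state of the methyl member, 14%, is smaller than that at the transition state of the acetyl member, 22%. How do the two bonds stand within each member? C8-C3 and C9-C1 are about equally far along at the transition state of the acetyl member, and at the transition state of the methyl member, C9-C1 and C8-C3 are about equally far along.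

Where does the step end? The reaction energy in electronic energy between the separate, relaxed molecules of the two sides at ωB97M-V/def2-TZVP//B3LYP-D3(BJ)/def2-SVP in the gas phase for the acetyl member, -77.7 kcal/mol, is higher than that for the methyl member, -93.1 kcal/mol.

Now the charges on the two carbons of the ylide that take the new bonds. What sits on C9? The charge on C9 at the transition state of the methyl member, -0.13 e, is more positive than that at the transition state of the acetyl member, -0.20 e. And on C8? The charge on C8 at the transition state of the methyl member, -0.34 e, is more negative than that at the transition state of the acetyl member, -0.21 e. Does the charge on C8 go along with the barrier in this pair?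

In this pair the lower barrier in electronic energy above the separated molecules at ωB97M-V/def2-TZVP//B3LYP-D3(BJ)/def2-SVP in the gas phase goes with the more negative charge on C8 at the transition state.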